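`[CH:1]#[N+:6][O-:5].COC(=O)[C:3](Br)=[CH2:4]`

Two bonds have to be made in this step, C1-C3 and O5-C4, and no bond breaks outright. In the same step C3-C4 drops to a single bond and C1-N6 drops to a double bond. The whole change is written `[CH:1]#[N+:6][O-:5].COC(=O)[C:3](Br)=[CH2:4]>>COC(=O)[C@:3]1(Br)[CH:1]=[N:6][O:5][CH2:4]1`.

C1, N6 and O5 belong to formonitrile oxide, `[CH:1]#[N+:6][O-:5]`, a chain of three heavy atoms. It is drawn with a triple bond between its carbon and its nitrogen, a formal positive charge on N6 and a formal negative charge on O5. C1 carries one hydrogen and no other group.

C3 and C4 belong to methyl alpha-bromoacrylate, `COC(=O)[C:3](Br)=[CH2:4]`. C4 is a bare methylene end with two hydrogens. C3 is the substituted carbon of the alkene: it carries a bromine atom and the methyl ester group, the latter attached through its carbonyl carbon. Both groups therefore stand directly on an atom that takes a new bond, while the atoms of the ester itself carry no labels and keep their connections. The reacting atoms form a ring of five atoms at the transition state, where the ester carbonyl group is s-cis to the reacting C3-C4 double bond.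

The product, `COC(=O)[C@:3]1(Br)[CH:1]=[N:6][O:5][CH2:4]1`, is a dihydroisoxazole, a five-membered ring. Read round from C3, the ring runs through C1, N6, O5 and C4 and back to C3. C1 keeps its hydrogen, C4 keeps its two hydrogens and is now a ring methylene bonded to oxygen, and N6 and O5 carry no formal charge. The bromine atom and the ester group both end up on C3, which has four different groups and is drawn in one configuration.

This reaction's class has a card, which rests on 48 reactions of our own computing; each is, as drawn, a 1,3-dipolar cycloaddition of a nitrile oxide to an alkene, and has a path that joins its two ends; all of them are computed here along the path that bonds the substituted carbon of the alkene to the carbon end of the dipole, pair a nitrile oxide with a 1,1-disubstituted alkene, and vary in the group on the nitrile oxide's carbon and in the group on the acrylate carbon that bears the ester. Energies are electronic energies at ωB97M-V/def2-TZVP//B3LYP-D3(BJ)/def2-SVP in the gas phase; a barrier counts from the separated molecules. On the card the middle eight tenths of the barriers run from 9.2 kcal/mol to 14.7 kcal/mol, around a median of 11.9 kcal/mol. The card's test on itself: each member is left out in turn and given the median of the others; the mean absolute error is 1.8 kcal/mol, and 58% of the estimates lie within two kcal/mol. Left out in its turn, this reaction is given 11.8 kcal/mol. The calculation gives a barrier of 14.5 kcal/mol. Against the card's middle eight tenths this barrier lies inside the span. At 2.7 kcal/mol too low, the estimate's miss is larger than the card's mean error of 1.8 kcal/mol. At the saddle point, for C1-C3 the card's middle eight tenths run from 2.20 Å to 2.29 Å, the card's estimate is 2.24 Å, the calculated length 2.20 Å; for O5-C4 the card's middle eight tenths run from 2.11 Å to 2.25 Å, the card's estimate is 2.20 Å, the calculated length 2.20 Å. As judged by how far its bonds have changed, the saddle point is early.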